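Reading the groups off the drawing, `O=[S:1]1(=O)[CH2:4][CH:2]=[C:3](C(F)(F)F)[CH2:8]1>>O=[S:1]=O.FC(F)(F)[C:3]([CH:2]=[CH2:4])=[CH2:8]`: S1 is a sulfur with two doubly bonded oxygens, and its two remaining bonds go to the methylene carbons C4 and C8. C2 bears one hydrogen, and C3 bears the trifluoromethyl group. As drawn, from left to right, this step is a cheletropic loss of sulfur dioxide from a 3-sulfolene to a diene.

Now the left-hand side in detail, for my own later use. The ring has five members, in the order S1, C4, C2, C3, C8. Its one carbon-carbon double bond lies between C2 and C3, so the two methylene carbons are inequivalent as drawn: C4 is attached to the alkene carbon with the hydrogen, C8 to the alkene carbon with the trifluoromethyl group. That group is one bond away from C8 and two bonds away from C4. Neither C4 nor C8 carries anything beyond its two hydrogens and its two ring neighbours.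

Bond changes, all within this one step. Two bonds break, C4-S1 and C8-S1, and these are the only links between sulfur and carbon. No bond forms between atoms that were unbonded on the left. The rest is a reshuffling along the carbon chain: C4-C2 rises to a double bond, C3-C8 rises to a double bond, and C2-C3 drops to a single bond.

New on the right: the ring is gone, and C4 and C8 are now the methylene ends of an open four-carbon chain. S1 stands apart, bearing nothing but its two oxygens.

On geometries from B3LYP-D3(BJ)/def2-SVP throughout: electronic energies in the gas phase, with barriers from the reactant at its lowest located minimum. From B3LYP/def2-SVP to B3LYP-D3(BJ)/def2-SVP this step's barrier goes from 20.4 kcal/mol to 20.6 kcal/mol: by +0.2 kcal/mol. Of its class 477 steps are computed alike: for them that move has a median of 0.0 kcal/mol, and eight of ten lie between -1.0 kcal/mol and +1.1 kcal/mol: this step lies inside that span. The class's median move, 0.0 kcal/mol, is small: what counts on a next step of this class computed alike is the allowance: the barrier at B3LYP/def2-SVP with the median added came within 1.1 kcal/mol of the barrier at B3LYP-D3(BJ)/def2-SVP in eight of ten or more of these steps. Tried on this step: 20.4 kcal/mol expected, 20.6 kcal/mol found at B3LYP-D3(BJ)/def2-SVP: off by 0.2 kcal/mol, inside the allowance. B3LYP-D3(BJ)/def2-SVP puts this step's barrier too low: on the same geometries ωB97M-V/def2-TZVP gives 34.6 kcal/mol.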